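Reading `COC(=O)[c:3]1[n:11][n:4][cH:5][n:6][n:8]1.CC(C)[C:2]#[CH:7]>>COC(=O)[C@@:3]12[N:11]=[N:4][C@@H:5]([N:6]=[N:8]1)[CH:7]=[C:2]2C(C)C`, the bonds to be made are C3-C2 and C5-C7, and nothing is drawn as broken outright. The step drawn here, read from left to right, is a Diels-Alder reaction of an azine with an alkyne. The azine is `COC(=O)[c:3]1[n:11][n:4][cH:5][n:6][n:8]1`, a tetrazine: a six-membered ring of four nitrogen atoms and two carbon atoms, running C3, N11, N4, C5, N6, N8 and back to C3. The two carbons stand opposite each other across the ring, with a nitrogen pair on each side between them. C3 carries the methyl ester group and C5 carries a hydrogen. The alkyne is `[CH:7]#[C:2]C(C)C`, with its triple bond at the end of the chain: C2 carries the isopropyl group and C7 carries a hydrogen. The labels pair the ester-bearing C3 with the isopropyl-bearing C2, and C5 with C7. Inside the azine ring, C3-N8, C3-N11, N4-C5 and N6-C5 each drop to a single bond, while N11-N4 and N8-N6 each rise to a double bond. C2-C7 goes from a triple bond to a double bond. In the product, `COC(=O)[C@:3]12[N:11]=[N:4][C@H:5]([CH:7]=[C:2]1C(C)C)[N:6]=[N:8]2`, C3 and C5 are linked by three bridges of two atoms each, the new one running through C2 and C7. C3 now bears four single bonds, to the ester carbon, N8, N11 and C2, and C5 bears its hydrogen, N4, N6 and C7. The geometries come from B3LYP-D3(BJ)/def2-SVP; the barriers, electronic energies in the gas phase, count from the separated molecules. 8.4 kcal/mol at B3LYP-D3(BJ)/def2-SVP, 12.0 kcal/mol at B3LYP-D3(BJ)/def2-TZVP: this step's barrier moves by +3.6 kcal/mol between the two. For that change the class's median is +3.0 kcal/mol over 182 steps computed alike; eight of ten lie between +2.5 kcal/mol and +4.0 kcal/mol; this step lies inside that span. The barrier at B3LYP-D3(BJ)/def2-TZVP of a next step computed alike is estimated by its barrier at B3LYP-D3(BJ)/def2-SVP with the class's median added, give or take 1.0 kcal/mol: among the steps counted the allowance covered eight of ten or more. With no median added, this step's two barriers, 8.4 kcal/mol and 12.0 kcal/mol, are 3.6 kcal/mol apart; counting the median in, the sum is 11.4 kcal/mol, the distance 0.6 kcal/mol: within the allowance. The 182 steps counted include this step.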